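`CCC[N:1]([SiH3:8])[C:3](C)=[O:5]`

How high is the barrier for this silyl move, and which number should I quote when several are on offer?

Let us go slowly and begin with the structures. N1 carries a propyl group and the silyl group, C3 carries a methyl group, and O5 sits on C3 through a double bond. The reaction as drawn is `CCC[N:1]([SiH3:8])[C:3](C)=[O:5]>>CCC/[N:1]=[C:3](\C)[O:5][SiH3:8]`. As drawn, from left to right, this step is a 1,3-shift of a silyl group from nitrogen to oxygen. Si8-O5 forms and Si8-N1 breaks. On the drawing, N1-C3 rises to a double bond and C3-O5 drops to a single bond.

Before any calculation, what could be said from these structures? The forecaster reasoned that silicon would bond more strongly to oxygen than to nitrogen. It thought that the new carbon-nitrogen double bond would largely make up for the lost carbonyl. The forecaster concluded that the product should lie below the reactant. For the path, the forecaster pictured silicon bridging N1 and O5 at once. It reasoned that silicon would tolerate that arrangement because its bonds were long and polar. It expected the small silyl group to keep silicon accessible.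

Now we need a reference point for the numbers: unless something else is named, an energy here is an electronic energy at ωB97M-V/def2-TZVP on geometries from B3LYP-D3(BJ)/def2-SVP in the gas phase, and a barrier is counted from the reactant at its lowest located minimum. On that footing, the calculation gives a barrier in electronic energy above the reactant at its lowest located minimum at ωB97M-V/def2-TZVP//B3LYP-D3(BJ)/def2-SVP in the gas phase that comes to 11.4 kcal/mol. On the height of this climb, the blind forecast of 24.0 kcal/mol for the barrier in electronic energy above the reactant at its lowest located minimum at ωB97M-V/def2-TZVP//B3LYP-D3(BJ)/def2-SVP in the gas phase came out 12.6 kcal/mol too high.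

Keep the saddle point and vary the kind of energy. With zero-point energy included, we have a barrier in electronic energy with zero-point energy above the reactant at its lowest located minimum at ωB97M-V/def2-TZVP//B3LYP-D3(BJ)/def2-SVP in the gas phase that comes to 10.7 kcal/mol. Enthalpy comes next, with a barrier in enthalpy above the reactant at its lowest located minimum at ωB97M-V/def2-TZVP//B3LYP-D3(BJ)/def2-SVP in the gas phase that comes to 10.6 kcal/mol. The harmonic free energy brings a barrier in free energy (harmonic, 1 atm) above the reactant at its lowest located minimum at ωB97M-V/def2-TZVP//B3LYP-D3(BJ)/def2-SVP in the gas phase that comes to 10.2 kcal/mol. Treating the low modes after Grimme brings a barrier in free energy (low modes after Grimme, 1 atm) above the reactant at its lowest located minimum at ωB97M-V/def2-TZVP//B3LYP-D3(BJ)/def2-SVP in the gas phase that comes to 10.6 kcal/mol.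

The standard state of a free energy is the reference concentration at which each dissolved species is counted. Taking that reference, we reach a barrier in free energy (harmonic, 1 M) above the reactant at its lowest located minimum at ωB97M-V/def2-TZVP//B3LYP-D3(BJ)/def2-SVP in the gas phase that comes to 10.2 kcal/mol.

Now keep the geometries and vary the method. The barrier in electronic energy above the reactant at its lowest located minimum in the gas phase, always with the saddle point and the minima on both sides as optimised at B3LYP-D3(BJ)/def2-SVP, comes to 14.0 kcal/mol at B3LYP-D3(BJ)/def2-SVP, 10.4 kcal/mol at B3LYP/6-31G(d), 12.8 kcal/mol at B3LYP-D3(BJ)/def2-TZVP, 10.8 kcal/mol at PBE0-D3(BJ)/def2-TZVP and 11.4 kcal/mol at ωB97M-V/def2-TZVP.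

A continuum medium comes last. Going from the gas phase to the SMD (solvation model based on density) continuum model of acetonitrile at B3LYP-D3(BJ)/def2-SVP, in electronic energy, moves the barrier, counted from the reactant at its lowest located minimum, by 0.6 kcal/mol, which counts as about the same.

So where does the step lead? The path closes with a 4.1 kcal/mol reaction energy in electronic energy between the minima at the two ends of the path at ωB97M-V/def2-TZVP//B3LYP-D3(BJ)/def2-SVP in the gas phase. The blind forecast of -4.0 kcal/mol for the reaction energy in electronic energy between the separate, relaxed molecules of the two sides at ωB97M-V/def2-TZVP//B3LYP-D3(BJ)/def2-SVP in the gas phase came out 7.9 kcal/mol too low.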